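Student: Here is a step, `C[C:7](C)=[CH2:2].CO[NH:5][CH3:1]>>CO[N:5]=[CH2:1].C[CH:7](C)[CH3:2]`: what lies between its two computed barriers, how does this step stand among steps of its kind, and what do I allow for on a next one?

Tutor: The steps classed with this one are steps that start from two molecules, taken from a public data set and computed anew; they share one pattern of bonds with it: two carbon-hydrogen bonds form, a carbon-hydrogen bond breaks, a hydrogen-nitrogen bond breaks, a carbon-nitrogen single bond becomes a double bond and a carbon-carbon double bond becomes a single bond. In the steps of one class the same bonds change and the same ones share an atom; the members have at most 10 non-hydrogen atoms.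

Start with the bonds at stake in this step. Two have to be made, C2-H1 and C7-H5, and two have to be broken, H1-C1 and H5-N5. Both hydrogens leave one molecule, a hydroxylamine in which N5 carries H5, a methoxy group and the methyl carbon C1, and H1 is one of the three hydrogens on C1. The other molecule is isobutene, which takes them up across its double bond. Its C2 is the methylene end with two hydrogens of its own, and its C7 is the inner carbon with two methyl groups. H1 goes to C2, and H5 goes to C7. In the same step C1-N5 rises to a double bond and C7-C2 drops to a single bond. At the saddle point the reacting atoms form a ring of six atoms. The products are an oxime ether, where N5 now bears no hydrogen and C1 bears two, and isobutane, where C2 is a methyl carbon and C7 bears the former H5 beside three methyl groups.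

Both barriers are electronic energies in the gas phase, counted from the separated molecules, on geometries from B3LYP-D3(BJ)/def2-SVP. The barrier of this step: 33.7 kcal/mol at B3LYP-D3(BJ)/def2-SVP; 43.8 kcal/mol at ωB97M-V/def2-TZVP; the move, +10.1 kcal/mol. The class's own record, 62 steps computed alike: a median move of +10.6 kcal/mol, eight of ten from +9.3 kcal/mol to +12.2 kcal/mol: this step lies inside that span. For a next step computed alike expect the barrier at ωB97M-V/def2-TZVP within 1.6 kcal/mol of its barrier at B3LYP-D3(BJ)/def2-SVP plus the class's median: of the steps counted, eight of ten or more bear that out. If nothing is added, this step's barrier at B3LYP-D3(BJ)/def2-SVP is 10.1 kcal/mol off the one at ωB97M-V/def2-TZVP; the class's median added gives a sum of 44.3 kcal/mol, 0.5 kcal/mol away: within the allowance. This step is itself among the 62 steps counted.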